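`CC[C:3]#[N+:6][CH2-:8].Fc1cc(F)cc([C:9]#[N:5])c1>>CC[C:3]1=[N:6][CH2:8][N:5]=[C:9]1c1cc(F)cc(F)c1`

`CC[C:3]#[N+:6][CH2-:8].COC[C:9]#[N:5]>>CC[C:3]1=[N:6][CH2:8][N:5]=[C:9]1COC`

The pair shown is made of two reactions of a single class: from left to right as drawn, a 1,3-dipolar cycloaddition of a nitrile ylide to a cyano group each time.

One group separates the two reactions: the substituent on C9 is 3,5-difluorophenyl in the 3,5-difluorophenyl member and methoxymethyl in the methoxymethyl member. The left-hand side of each member holds two molecules. One is the same nitrile ylide in both, a chain that runs C8, N6, C3, with a formal negative charge on the methylene end C8, a formal positive charge on N6, a triple bond from N6 to C3, and an ethyl group on C3. The other is the nitrile of that member, with a triple bond between C9 and N5. The right-hand side of each member is one neutral molecule with a five-membered ring. Its ring atoms run C3, N6, C8, N5, C9 and back to C3. Two bonds are new: C3-C9 forms and C8-N5 forms. C9-N5 drops to a double bond, and the triple bond at N6 stands as a double bond to C3. The formal charges on C8 and N6 are gone. The changed group sits directly on C9 on both sides: on the nitrile carbon at the left, on a ring atom at the right. In the 3,5-difluorophenyl member a carbon of the aryl ring is bonded to C9, and the two fluorine atoms stand further off, each on a carbon three bonds from C9. In the methoxymethyl member a methylene carbon is bonded to C9, and the ether oxygen stands one atom further off.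

Either member's reaction energy is a difference between the separate, relaxed molecules of the two sides: right-hand side less left-hand side; what is compared throughout is the electronic reaction energy in the gas phase; structures are not part of the comparison: reactants and products are those optimised at B3LYP-D3(BJ)/def2-SVP for both levels; reaction energies are ranked with their signs, the more negative being the lower, and not ranked at 1.0 kcal/mol or less apart.

At B3LYP/def2-SVP the 3,5-difluorophenyl member shows a reaction energy of -57.4 kcal/mol, the methoxymethyl member one of -59.0 kcal/mol: a difference of 1.6 kcal/mol, and the methoxymethyl member lies lower.

At B3LYP-D3(BJ)/def2-SVP, -64.1 kcal/mol is computed as the reaction energy of the 3,5-difluorophenyl member, -64.5 kcal/mol as that of the methoxymethyl member: a difference of 0.4 kcal/mol, too close to call.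

The methoxymethyl member's reaction energy less the 3,5-difluorophenyl member's equals the energy of an exchange on paper, in which the methoxymethyl member's reaction runs forwards and the 3,5-difluorophenyl member's backwards.

The 3,5-difluorophenyl member's reaction energy shifts by -6.7 kcal/mol between B3LYP/def2-SVP and B3LYP-D3(BJ)/def2-SVP; the methoxymethyl member's shifts by -5.5 kcal/mol; that takes the difference from -1.6 kcal/mol to -0.4 kcal/mol: a change of 1.2 kcal/mol.

For this class the count runs over 38 pairs, which draw on 30 reactions: a pair's difference changes by a median of 0.9 kcal/mol, against 6.1 kcal/mol for a reaction energy alone, both as sizes; in eight pairs out of ten the change is 1.8 kcal/mol or less; of 31 pairs with a lower member at B3LYP/def2-SVP, that member is still the lower at B3LYP-D3(BJ)/def2-SVP in 21, the other one in 1, and the call is too close in 9; this pair is part of that count.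

Looking ahead to the next pair of this class, estimate the difference at B3LYP-D3(BJ)/def2-SVP by the one at B3LYP/def2-SVP; eight times out of ten the two lie within 1.8 kcal/mol; of the 31 ranked pairs the ranking survives in 21; for a single reaction energy the median shift is 6.1 kcal/mol, two times the difference's 0.9 kcal/mol or more; the 1.8 kcal/mol reflects how the differences scatter, not how accurate either level is.

Held against that rule, this pair's difference changes by 1.2 kcal/mol, within the rule's 1.8 kcal/mol; and a ranking is possible at B3LYP/def2-SVP (the methoxymethyl member lower) but not at B3LYP-D3(BJ)/def2-SVP.

How often such an estimate holds was counted on some computed cases of the class; for further cases it may hold less often.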